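The bonds to be made and broken are named by the labels in `[H]/N=[CH:7]/[CH2:4][N:8](N)[NH2:2]>>N[N:8]=[CH2:4].[H]/N=[CH:7]/[NH2:2]`: N2-C7 forms, C4-C7 breaks, N8-N2 breaks. A carbon-nitrogen bond forms, a carbon-carbon bond breaks, a nitrogen-nitrogen bond breaks and a carbon-nitrogen single bond becomes a double bond: this step and the other members of its class, steps that start from one molecule, taken from a public data set and computed anew, share this pattern of bonds. In the steps of one class the same bonds change and the same ones share an atom; the members have at most 9 non-hydrogen atoms. The reactant `[H]/N=[CH:7]/[CH2:4][N:8](N)[NH2:2]` is an open chain, drawn neutral, as are both products. At one end stands C7, which carries one hydrogen and a double bond to an unlabelled nitrogen that bears a hydrogen of its own. C7 is joined by a single bond to C4, a methylene carbon with two hydrogens, and C4 is joined to N8. N8 carries no hydrogen: it is the middle atom of a run of three nitrogens, bonded to C4, to the amino nitrogen N2 and to a second, unlabelled amino nitrogen. N2 bears two hydrogens and has N8 as its one neighbour among the heavy atoms. At the saddle point the reacting atoms form a ring of four atoms: C7, C4, N8, N2. The one molecule gives two. In `[CH2:4]=[N:8]N` the new feature is C4-N8, which rises to a double bond: C4 now bears two hydrogens and N8, and N8 bears C4 and the unlabelled amino nitrogen. In `[H]/N=[CH:7]/[NH2:2]` the new bond is N2-C7: C7 now bears N2 in place of C4, and N2 bears two hydrogens and C7. The two barriers are taken from the minimum at the reactant end of the path; one level serves throughout, B3LYP-D3(BJ)/def2-SVP, for geometries and harmonic frequencies too; free energies are for an ideal gas at 1 atm, 298.15 K; in this class one molecule passes through the saddle point. From electronic to Gibbs free energy a barrier adds three changes: zero-point energy, thermal enthalpy, and entropy times minus the temperature. For this step the calculation gives 58.5 kcal/mol in electronic energy and 56.6 kcal/mol in free energy: its correction is -1.9 kcal/mol. Counted over 55 of the class's steps, the correction has a median of -2.7 kcal/mol; the middle four fifths reach from -4.3 kcal/mol to -1.0 kcal/mol; the step told here lies inside that range. A margin of 1.7 kcal/mol around the electronic barrier less 2.7 kcal/mol took in at least four in five of these steps: keep it for a further step. 58.5 kcal/mol less 2.7 kcal/mol leaves 55.8 kcal/mol; computed: 56.6 kcal/mol; the gap, 0.8 kcal/mol, lies inside the margin.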